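`Cc1ccc([C:5]#[N+:7][CH-:8][C:3](C(F)(F)F)=[CH2:9])cc1`

C5-C9 is the bond that has to be made, and as drawn none has to be broken, in `Cc1ccc([C:5]#[N+:7][CH-:8][C:3](C(F)(F)F)=[CH2:9])cc1>>Cc1ccc([C:5]2=[N:7][CH:8]=[C:3](C(F)(F)F)[CH2:9]2)cc1`. As drawn, from left to right, this step is a 1,5-electrocyclisation of a C-vinyl nitrile ylide.

Start with what hangs where. The left side is an open chain. C5 carries the tolyl ring and is tied to N7 by a triple bond. N7 stands between C5 and C8 and bears the formal plus charge, while C8 bears the formal minus charge. C8 is joined to C3. C3 carries the trifluoromethyl group and a double bond to C9, the methylene end. So the chain runs C5, N7, C8, C3, C9, and its two ends are the atoms of the new bond.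

The right side holds a five-membered ring and no formal charges. That ring is made of C5, N7, C8, C3 and C9. Other bonds differ in the drawing too. C5-N7 is triple on the left and double on the right. C3-C9 is double on the left and single on the right. C8-C3 is single on the left and double on the right. C8-N7 is drawn single on both sides. No hydrogen moves: C8 has one and C9 has two on either side. The tolyl ring stays on C5 and the trifluoromethyl group stays on C3.

For the numbers that come next, here the level is B3LYP-D3(BJ)/def2-SVP in the gas phase, energies are told in electronic energy and a barrier is measured from the minimum at the reactant end of the path, save where something else is named. Bond orders are Wiberg bond orders in the IAO basis.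

Keep an eye on C5 and C9, the two atoms of the new bond. The point at 24% of the stretch of the path in which the bonds change has an electronic energy at B3LYP-D3(BJ)/def2-SVP in the gas phase of 11.2 kcal/mol above the minimum at the reactant end of the path, with 2.54 Å for C5-C9 (bond order 0.26).

What does it take to reach the top of the path? The climb comes out as a barrier of 11.5 kcal/mol above the minimum at the reactant end of the path, in electronic energy at B3LYP-D3(BJ)/def2-SVP in the gas phase. Beside it stands a barrier of 9.4 kcal/mol above the minimum at the reactant end of the path, in electronic energy at ωB97M-V/def2-TZVP//B3LYP-D3(BJ)/def2-SVP in the gas phase.

Where does the transition state lie? The transition state comes at 32% of the stretch of the path in which the bonds change.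

How far has the bond change come there? Judged by how far the bond change has come at the transition state, 25% (under 40% early, over 60% late), the transition state is early; the per cent of the stretch says where it lies on the way, which is another measure. The path runs in one stage.

Where on the path is C5-C9 at the midpoint of its change? C5-C9 is half changed at 51% of the stretch of the path in which the bonds change.

Now read C5 and C9 once more. The point at 96% of the stretch of the path in which the bonds change has an electronic energy at B3LYP-D3(BJ)/def2-SVP in the gas phase of 24.9 kcal/mol below the minimum at the reactant end of the path, with 1.68 Å for C5-C9 (bond order 0.95).

The point at 96% of that stretch is not the path's end: its energy stands 19.0 kcal/mol above the minimum at the product end of the path. For the step as a whole the calculation gives a reaction energy that comes to -43.9 kcal/mol between the minima at the two ends of the path, in electronic energy at B3LYP-D3(BJ)/def2-SVP in the gas phase. On the same geometries the more reliable ωB97M-V/def2-TZVP gives this step a reaction energy of -51.8 kcal/mol.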